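In `CO[CH:2]=[C:6]=O.COC(=O)OC[CH:1]=[O:7]>>COC(=O)OC[C@@H:1]1[C@@H:2](OC)[C:6](=O)[O:7]1`, a methoxy group sits on C2, and a methylene group bearing a methyl carbonate sits next to C1. As drawn, from left to right, this step is a [2+2] cycloaddition of a ketene with a carbonyl compound to a beta-lactone. Two molecules stand on the left. The ketene `CO[CH:2]=[C:6]=O` is methoxyketene: C2 carries one hydrogen and the methoxy oxygen and is double-bonded to C6, and C6 carries an unlabelled terminal oxygen through a second double bond. The carbonyl compound `COC(=O)OC[CH:1]=[O:7]` is an aldehyde: C1 carries one hydrogen and is double-bonded to O7, and its methylene neighbour is bound through oxygen to the methoxycarbonyl unit of the carbonate. One molecule stands on the right, the beta-lactone `COC(=O)OC[C@@H:1]1[C@@H:2](OC)[C:6](=O)[O:7]1`, whose ring has four atoms. Those atoms are C1, C2, C6 and O7. Two bonds form: C2-C1 joins the ketene's methoxy-bearing carbon to the aldehyde carbon, and C6-O7 joins the central ketene carbon to the aldehyde oxygen. C2-C6 drops to a single bond, and C1-O7 drops to a single bond. C6 is the carbonyl carbon of the lactone, with O7 as its ring oxygen. C1 and C2 are stereocentres in the product, each drawn with a defined configuration. The energies are electronic, in the gas phase; one set of geometries, optimised at B3LYP-D3(BJ)/def2-SVP, serves both levels; by reaction energy is meant the difference between the separate, relaxed molecules of the two sides. The reaction energy of this step is -38.5 kcal/mol at B3LYP/def2-SVP, -43.2 kcal/mol at B3LYP-D3(BJ)/def2-SVP; that is a shift of -4.7 kcal/mol. For this class (383 counted steps), the same change of level shifts the reaction energy by -5.6 kcal/mol in the median, by -7.2 kcal/mol to -4.3 kcal/mol in eight of ten; this step is among those counted and lies inside that span. On a further step of the class, take 5.6 kcal/mol off the value at B3LYP/def2-SVP, and the result estimates that step's reaction energy at B3LYP-D3(BJ)/def2-SVP, with a margin of 1.6 kcal/mol (how far that span reaches from its median); it is the shift's spread that the margin measures: how near either level comes to the true value is another matter. This step by the rule: -38.5 kcal/mol less 5.6 kcal/mol comes to -44.1 kcal/mol; the calculation at B3LYP-D3(BJ)/def2-SVP has -43.2 kcal/mol; the two values lie 0.9 kcal/mol apart, inside the margin.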